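`C[C:7]#[N+:9][N-:4][C:1](c1ccccc1Cl)=[O:6]`

Bonds to keep track of: C7-O6, N4-C1, C7-N9 and C1-O6, all in `C[C:7]#[N+:9][N-:4][C:1](c1ccccc1Cl)=[O:6]>>C[c:7]1[n:9][n:4][c:1](-c2ccccc2Cl)[o:6]1`. The step drawn here, read from left to right, is a ring closure of an N-acyl nitrile imine to a 1,3,4-oxadiazole.

The reactant `C[C:7]#[N+:9][N-:4][C:1](=[O:6])c1ccccc1Cl` is an open chain, and five of its atoms carry the whole change: C7, N9, N4, C1 and O6, joined in that order. C7 stands at one end of the chain. It bears a methyl group and is triply bonded to N9. N9 carries the formal plus charge and is singly bonded to N4, which carries the formal minus charge. N4 has no substituent of its own and is singly bonded to C1, the carbonyl carbon. C1 is double-bonded to O6, the other end of the chain, and it also bears the aryl group: a benzene ring with a chlorine on the carbon next to the point of attachment. The methyl group, the benzene ring and the chlorine take part in none of the bond changes.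

Now the changes, with the two chain ends as the place to look. C7-O6 forms, and it is the one new bond of the step. Nothing breaks outright: the other three bonds change order. C1-O6 drops to a single bond. C7-N9 goes from triple to double as drawn. N4-C1 rises to a double bond.

What is new in the product `C[c:7]1[n:9][n:4][c:1](-c2ccccc2Cl)[o:6]1` is a five-membered ring holding one oxygen and two adjacent nitrogens, with O6 bonded to both C1 and C7. C7 bears the methyl group, C1 bears the aryl group, and the formal charges of the reactant are gone.

In this class one molecule passes through the saddle point; level, geometries and harmonic frequencies: B3LYP-D3(BJ)/def2-SVP; an ideal gas, 298.15 K, 1 atm; barriers count from the reactant at its lowest located minimum. From electronic to Gibbs free energy a barrier adds three changes: zero-point energy, thermal enthalpy, and entropy times minus the temperature. In electronic energy 6.3 kcal/mol, in free energy 7.9 kcal/mol: this reaction's correction comes to +1.6 kcal/mol. The entropy term alone comes to +2.7 kcal/mol: a single molecule keeps its translation and nearly all its rotation on the way to the saddle point. 97 reactions counted for the class: a median correction of +0.8 kcal/mol, four in five between +0.4 kcal/mol and +1.4 kcal/mol; here it lies over that range. Adding 0.8 kcal/mol to the electronic barrier of each of these reactions gave the one in free energy to within 0.6 kcal/mol in at least four cases in five: the margin to keep. This reaction's own sum, 7.1 kcal/mol, misses the computed 7.9 kcal/mol by 0.8 kcal/mol: outside the margin.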